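The forecaster saw two drawn structures, the list of bonds that change, and the method to be used. It saw no energy, no distance and no bond order from the calculation.

What do the structures say? The reactant is `C=[C:8]1C[C@:2]1(C)/[C:4](O)=[CH:1]\C`, a three-membered ring whose carbon C8 bears an exocyclic methylene group. The quaternary ring carbon C2 bears a methyl group and is joined to C4, the enol carbon with the hydroxyl group. C4 is doubly bonded to C1. In the product `C=[C:8]1C[C:2](C)=[C:4](O)[C@H:1]1C` the ring has five members. C8-C1 forms and C2-C8 breaks. C2-C4 rises to a double bond, and C4-C1 drops to a single bond.

How hard should the cleavage be? The forecaster mistakenly reasoned that radical character growing at C8 would spread over the neighbouring methylene group, though a radical at C8 is vinylic, in a σ orbital orthogonal to the exocyclic π bond. It reasoned that radical character at C2 would be shared with C1 through the enol double bond, and that the hydroxyl group would feed electron density into that unit. The methyl group on C2 was expected to help further. The forecaster concluded that the barrier should come out below that of an unsubstituted parent ring expansion.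

What should the saddle point look like? The forecaster pictured a diradicaloid arrangement with both changing bonds long. It expected the breaking bond to be stretched but still present, and it expected the new contact to be longer still. The forecaster judged the two distances to be close to symmetric, so it guessed a central position.

Now the geometry. In the optimised saddle point the reacting atoms form a ring of four atoms, and the path runs in one stage. The new contact appears as a C8-C1 distance of 2.04 Å at the transition state, on its way to a C8-C1 distance of 1.53 Å at the product end of the path. The blind forecast of 2.35 Å for C8-C1 at the transition state was 0.31 Å too long.

The ring bond comes next. It starts from a C2-C8 distance of 1.48 Å at the reactant end of the path and reaches a C2-C8 distance of 1.73 Å at the transition state. On this distance, the forecast of 2.15 Å for C2-C8 was 0.42 Å too long.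

How far have the bonds come? A word on definitions: the bond orders are of Wiberg's kind, in the IAO basis and the charges are IAO charges, at B3LYP-D3(BJ)/def2-SVP. By that count C8-C1 stands at 49% of its change in bond order at the transition state, and C2-C8 stands at 35% of its change in bond order. For the pair, the two forming and breaking bonds have made 42% of their change in bond order on average. The flanking bonds are C2-C4 with a bond order of 1.27 and C4-C1 with a bond order of 1.30. As to where the saddle point lies, the blind forecast that the transition state would be central holds: this is a central transition state.

How high is the climb? The convention is this: unless something else is named, an energy here is an electronic energy at ωB97M-V/def2-TZVP on geometries from B3LYP-D3(BJ)/def2-SVP in the gas phase, and a barrier is counted from the minimum at the reactant end of the path. The ring expansion has a reaction energy in electronic energy between the minima at the two ends of the path at ωB97M-V/def2-TZVP//B3LYP-D3(BJ)/def2-SVP in the gas phase that comes to -34.9 kcal/mol. To get there the molecule must pass a 60.4 kcal/mol barrier in electronic energy above the minimum at the reactant end of the path at ωB97M-V/def2-TZVP//B3LYP-D3(BJ)/def2-SVP in the gas phase. The blind forecast of 33.0 kcal/mol for the barrier in electronic energy above the minimum at the reactant end of the path at ωB97M-V/def2-TZVP//B3LYP-D3(BJ)/def2-SVP in the gas phase was 27.4 kcal/mol too low.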